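How high is the barrier of the step `C[C@@H:3]1[C:6](Cl)=[CH:5][CH2:9][S:4]1(=O)=O>>C/[CH:3]=[C:6](/Cl)[CH:5]=[CH2:9].O=[S:4]=O`, how long are its two breaking carbon-sulfur bonds at the transition state, and what is the look of that transition state?

The forecaster could see the structures, the bonds that change, the level, the medium and the question; it could see no number of the calculation. As drawn, from left to right, this step is a cheletropic loss of sulfur dioxide from a 3-sulfolene to a diene. The reactant is a five-membered ring of S4, C3, C6, C5 and C9. S4 carries two oxygens, C3 carries a methyl group, C6 carries a chlorine, and C9 is a methylene end. C5 and C6 share the double bond of the ring. C3-S4 and C9-S4 break, and sulfur dioxide leaves. In the diene, C3-C6 rises to a double bond, C5-C9 rises to a double bond, and C6-C5 drops to a single bond.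

The forecaster reasoned that both bonds to sulfur would have to break while the new pi system would be only partly formed. It expected the methyl group on C3 to bring the barrier slightly below that of the parent sulfolene. The forecaster reasoned that the two breaking bonds would differ, with a methyl group on C3 and none on C9. It thought the methyl group would stabilize the character developing at C3 as the bond stretches. It expected C3-S4 to be noticeably longer than C9-S4 at the transition state. The forecaster concluded that both bonds would be well stretched by then. The forecaster judged that the transition state would be central, with the diene still incomplete and the sulfur dioxide still interacting with the carbon framework.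

The energy comes next, and for all that stands below, energies are given in electronic energy at B3LYP-D3(BJ)/def2-TZVP//B3LYP-D3(BJ)/def2-SVP in the gas phase, unless something else is named, and a barrier is counted from the minimum at the reactant end of the path. The calculation gives a barrier in electronic energy above the minimum at the reactant end of the path at B3LYP-D3(BJ)/def2-TZVP//B3LYP-D3(BJ)/def2-SVP in the gas phase that comes to 28.7 kcal/mol. The blind forecast of 33.0 kcal/mol for the barrier in electronic energy above the minimum at the reactant end of the path at B3LYP-D3(BJ)/def2-TZVP//B3LYP-D3(BJ)/def2-SVP in the gas phase was 4.3 kcal/mol too high. The step as a whole has a reaction energy in electronic energy between the minima at the two ends of the path at B3LYP-D3(BJ)/def2-TZVP//B3LYP-D3(BJ)/def2-SVP in the gas phase that comes to 7.8 kcal/mol.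

Now the geometry, beginning at the carbon with the methyl group. The optimised structures along the path have C3-S4 measuring 1.86 Å at the reactant end of the path and C3-S4 measuring 2.24 Å at the transition state. The forecast of 2.45 Å for C3-S4 was 0.21 Å too long. On the methylene side the path has C9-S4 measuring 1.84 Å at the reactant end of the path and C9-S4 measuring 2.46 Å at the transition state. The forecast of 2.30 Å for C9-S4 was 0.16 Å too short. Set side by side, C9-S4 at the transition state, 2.46 Å, is longer than C3-S4, 2.24 Å. The forecast that C3-S4 would be the longer of the two does not hold.

By bond order is meant the Wiberg bond order in the IAO basis, by charge the IAO charge, at B3LYP-D3(BJ)/def2-SVP. How far have the bonds come at the saddle point? The two bonds to sulfur stand at a C3-S4 bond order of 0.38 at the transition state and a C9-S4 bond order of 0.28. C3-S4 has made 49% of its change in bond order, and C9-S4 has made 63% of its change in bond order. In the carbon chain the computed structure has a C3-C6 bond order of 1.29, a C5-C9 bond order of 1.44 and a C6-C5 bond order of 1.45. On sulfur the path has 1.90 e on S4 at the reactant end of the path and 1.50 e on S4 at the transition state. The carbon with the methyl group has -0.28 e on C3 at the reactant end of the path and -0.19 e on C3 at the transition state. The methylene end has -0.44 e on C9 at the reactant end of the path and -0.30 e on C9 at the transition state. For the path as a whole, along the path the bonds change in one stage. The two breaking bonds have made 56% of their change in bond order on average at the transition state. The blind forecast that the transition state would be central holds: the transition state is central. On the same geometries the more reliable ωB97M-V/def2-TZVP gives this step a barrier of 38.3 kcal/mol. For steps of this kind ωB97M-V/def2-TZVP puts the reaction energy about 6 kcal/mol higher than B3LYP-D3(BJ)/def2-TZVP does, which would make it about +14 kcal/mol for this step.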